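The forecaster's first thought on seeing the structures was of two carbonyl groups side by side in one ring. The reaction as drawn is `C[N:8]1[C:5](=[O:3])[C:7](=O)[CH:4]=[C:9]1C1OCCO1>>C/[N:8]=[C:9](\C1OCCO1)[CH:4]=[C:7]=O.[C-:5]#[O+:3]`. As drawn, from left to right, this step is a loss of carbon monoxide from a pyrrole-2,3-dione to an imidoylketene.

Read the drawing atom by atom. The ring has five members: N8, C5, C7, C4 and C9. C5 carries O3, C7 carries the second carbonyl oxygen, and N8 carries a methyl group. N8-C5 and C5-C7 break, so C5 leaves with O3 as carbon monoxide, and no new bond forms between separate atoms. N8-C9 rises to a double bond, C7-C4 rises to a double bond, C5-O3 rises to a triple bond, and C4-C9 drops to a single bond. The open chain that remains ends in the ketene carbon C7.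

The forecaster reasoned that C5-C7 was a weak link between two carbonyl carbons and would stretch easily. It reasoned that N8-C5 was an amide bond with partial double-bond character and that it would stay clearly the shorter of the two at the saddle point. The forecaster judged that a strong amide bond had to be broken, and it thought that very stable products would keep the barrier from being extreme, though it was mistaken about the imidoylketene, which unlike carbon monoxide is a reactive intermediate. The forecaster pictured a transition state that would sit centrally between reactant and products.

Now to the calculation, beginning with the ring bond to nitrogen. The optimised ring has an N8-C5 distance of 1.39 Å at the reactant end of the path, and the saddle point has an N8-C5 distance of 2.06 Å at the transition state. The forecast of 1.75 Å for N8-C5 is 0.31 Å shorter than the calculated value.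

The link between the two carbonyl carbons comes next. The ring starts with a C5-C7 distance of 1.57 Å at the reactant end of the path, and the saddle point stands at a C5-C7 distance of 2.32 Å at the transition state. The forecast of 2.05 Å for C5-C7 is 0.27 Å shorter than the calculated value.

Now for the height of the climb. The level is ωB97X-D/def2-TZVP//B3LYP-D3(BJ)/def2-SVP in the gas phase and the energies are given in electronic energy, unless something else is named; a barrier is counted from the reactant at its lowest located minimum. Between the two sides of the equation stands a reaction energy in electronic energy between the separate, relaxed molecules of the two sides at ωB97X-D/def2-TZVP//B3LYP-D3(BJ)/def2-SVP in the gas phase that comes to 33.2 kcal/mol. The climb to the saddle point comes out as a barrier of 46.8 kcal/mol in electronic energy above the reactant at its lowest located minimum at ωB97X-D/def2-TZVP//B3LYP-D3(BJ)/def2-SVP in the gas phase. The blind forecast of 35.0 kcal/mol for the barrier in electronic energy above the reactant at its lowest located minimum at ωB97X-D/def2-TZVP//B3LYP-D3(BJ)/def2-SVP in the gas phase lies 11.8 kcal/mol under the calculated value.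

What remains is the look of the saddle point itself. The path runs in one stage. For the electrons, the charges are IAO charges and the bond orders are of Wiberg's kind, in the IAO basis, at B3LYP-D3(BJ)/def2-SVP. The two breaking bonds show a bond order of 0.34 for N8-C5 at the transition state and a bond order of 0.22 for C5-C7. Around the remaining chain the calculation has a bond order of 1.70 for N8-C9, a bond order of 1.51 for C7-C4 and a bond order of 1.17 for C4-C9. The departing carbonyl carries a bond order of 2.31 for C5-O3. On the departing carbon, the charges are C5 with a charge of 0.37 e at the reactant end of the path and C5 with a charge of 0.16 e at the transition state. The ketene carbon has C7 with a charge of 0.31 e at the reactant end of the path and C7 with a charge of 0.44 e at the transition state.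

How far have the two breaking bonds come? N8-C5 has made 72% of its change in bond order, and C5-C7 has made 74% of its change in bond order. Put as one figure, on average the two breaking bonds stand at 73% of their change in bond order. The same geometry carries a synchronicity of 0.98 at the transition state. Where on the path does this saddle point sit? The blind forecast that the transition state would be central does not hold: the saddle point is late.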